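`[CH:8]#[N+:6][O-:2].FC(F)(F)/[N:5]=[CH:9]/c1ccccc1>>FC(F)(F)[N:5]1[CH:8]=[N:6][O:2][C@H:9]1c1ccccc1`

`C=C[C:8]#[N+:6][O-:2].FC(F)(F)/[N:5]=[CH:9]/c1ccccc1>>C=C[C:8]1=[N:6][O:2][C@H:9](c2ccccc2)[N:5]1C(F)(F)F`

As drawn, from left to right, either reaction is a 1,3-dipolar cycloaddition of a nitrile oxide to an imine.

Same in the hydrogen member and the vinyl member: the imine. It has N5 double-bonded to C9, the trifluoromethyl group on N5, and a phenyl ring and a hydrogen on C9. The nitrile oxide also shares its reacting chain in both: C8 is triple-bonded to N6, N6 carries the formal plus charge, and O2 carries the formal minus charge and is singly bonded to N6.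

Bond changes, the same for both members: C8-N5 forms and O2-C9 forms. N5-C9 drops to a single bond. C8-N6 is drawn triple on the left and double on the right. No bond breaks in the drawing, and the formal charges on N6 and O2 are gone on the product side.

The changed group is the substituent on C8. The hydrogen member has a hydrogen there; the vinyl member has a vinyl group, attached through its inner carbon. That places the group directly on a reacting atom: C8 is one end of a new ring bond. The vinyl double bond is drawn the same on both sides.

Each product is a neutral five-membered ring, running C8, N6, O2, C9, N5 and back to C8. The trifluoromethyl group stays on N5, and C9, with its phenyl ring and hydrogen, is drawn as a stereocentre with one configuration.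

Every barrier below is an electronic energy in the gas phase; which barrier is the lower is said only for gaps over 1.0 kcal/mol; no structure is optimised anew for either level: the geometries are those of B3LYP-D3(BJ)/def2-SVP; either member's barrier starts from the separated molecules.

For the hydrogen member the barrier at B3LYP-D3(BJ)/def2-SVP is 9.5 kcal/mol, for the vinyl member it is 7.2 kcal/mol: the two lie 2.3 kcal/mol apart, and the vinyl member has the lower barrier.

At B3LYP-D3(BJ)/def2-TZVP the barrier is 12.5 kcal/mol for the hydrogen member and 11.3 kcal/mol for the vinyl member; the vinyl member's is the lower by 1.2 kcal/mol.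

From B3LYP-D3(BJ)/def2-SVP to B3LYP-D3(BJ)/def2-TZVP the hydrogen member's barrier moves by +3.0 kcal/mol and the vinyl member's by +4.1 kcal/mol; the gap, the vinyl member's barrier less the hydrogen member's, goes from -2.3 kcal/mol to -1.2 kcal/mol: a move of 1.1 kcal/mol.

Across 70 counted pairs of 61 reactions in this class, a gap moves by 0.6 kcal/mol in the median where a barrier moves by 3.1 kcal/mol (sizes alone), and by 1.1 kcal/mol or less in eight pairs of ten; the order that is called at B3LYP-D3(BJ)/def2-SVP, in 59 pairs, stands at B3LYP-D3(BJ)/def2-TZVP in 51, is turned round in none and is too close to call in 8; the count holds this pair too.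

Turning to a further pair of the class, the gap at B3LYP-D3(BJ)/def2-SVP stands for the gap at B3LYP-D3(BJ)/def2-TZVP, give or take 1.1 kcal/mol in eight cases of ten; a barrier by itself moves by 3.1 kcal/mol in the median, at least twice as far as a gap (0.6 kcal/mol); how true either level is lies outside these numbers.

This pair's gap moves by 1.1 kcal/mol, within the 1.1 kcal/mol that eight of ten keep; the vinyl member has the lower barrier at B3LYP-D3(BJ)/def2-SVP and at B3LYP-D3(BJ)/def2-TZVP alike: the order holds.

How often such an estimate holds was counted on some computed cases of the class; for further cases it may hold less often.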